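Student: What changes, atom by atom, when the molecule on the left of this step becomes the one on the right?

Tutor: Start with the groups at the reacting atoms in `c1cc(/[N:6]=[CH:4]/[C:3]2=[C:9]([CH3:7])CCC2)ccn1>>c1cc([NH:6]/[CH:4]=[C:3]2/CCC[C:9]2=[CH2:7])ccn1`. As drawn, from left to right, this step is a [1,5] sigmatropic shift of hydrogen from a methyl group, cis to the imine carbon and facing the lone pair of nitrogen, to the nitrogen of a 1-azadiene, giving a dienamine. On the reactant side, N6 carries a pyridine ring, attached at the ring carbon opposite the ring nitrogen, and it holds no hydrogen. Its double bond goes to C4, which bears one hydrogen and is joined to C3. C3 and C9 are the two double-bonded carbons of a cyclopentene ring, and C9 also bears the methyl carbon C7, whose three hydrogens include H7. Now compare the product side, where two bonds to H7 differ: the N6-H7 bond forms and the C7-H7 bond breaks. The heavy-atom skeleton stays connected as it was, but its double bonds are redrawn. C7-C9 rises to a double bond, and C3-C4 rises to a double bond. C9-C3 drops to a single bond, and C4-N6 drops to a single bond. N6 in the product bears the former H7, the pyridine ring and C4. C7 is a methylene end on C9, and the five-membered ring has no double bond inside it, with one double bond leaving the ring at each of the neighbours C3 and C9.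

The geometries come from B3LYP-D3(BJ)/def2-SVP and stay the same at both levels; the comparison is of electronic energies in the gas phase; a reaction energy is the difference between the reactant and the product, each at its lowest located minimum. This step's reaction energy is 1.0 kcal/mol at M06-2X/def2-TZVP and 2.6 kcal/mol at ωB97M-V/def2-TZVP; the shift is +1.6 kcal/mol. For this class (193 counted steps), the median shift is +1.1 kcal/mol, with eight of ten between +0.6 kcal/mol and +1.5 kcal/mol; this step is among those counted and lies over that span. For a further step in this class, its reaction energy at M06-2X/def2-TZVP plus 1.1 kcal/mol stands for the one at ωB97M-V/def2-TZVP, allowing 0.5 kcal/mol (how far that span reaches from its median); that margin is on the change of level alone. For this step the rule yields 1.0 kcal/mol plus 1.1 kcal/mol, that is 2.1 kcal/mol, where ωB97M-V/def2-TZVP gives 2.6 kcal/mol, a gap of 0.5 kcal/mol, inside the margin; taken over unchanged, the value at M06-2X/def2-TZVP would lie 1.6 kcal/mol from the one at ωB97M-V/def2-TZVP; a step beyond the span's end nearer the median can still lie inside the margin, which is the span's longer side.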